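`CCO[C:8]1=[CH:9][CH:3]=[CH:2][C:1](C)(C)[S:6]1>>CCO[C:8](/[CH:9]=[CH:3]\[CH:2]=[C:1](C)C)=[S:6]`

`C[Si](C)(C)[C:8]1=[CH:9][CH:3]=[CH:2][C:1](C)(C)[S:6]1>>C[Si](C)(C)[C:8](/[CH:9]=[CH:3]\[CH:2]=[C:1](C)C)=[S:6]`

One class holds both reactions shown: taken from left to right as drawn, either one is a six-electron ring opening of a 2H-thiopyran, in which the bond from sulfur to the saturated ring carbon breaks, to an open-chain thiocarbonyl compound with a cis middle double bond.

Same in both: the left-hand side is a six-membered ring made of S6, C1, C2, C3, C9 and C8, with two methyl groups on C1. On the right-hand side the ring is gone and an open chain stands in its place, running from S6 through C8, C9, C3 and C2 to C1. The bond changes are identical for the two members. S6-C1 breaks. S6-C8 rises to a double bond. C1-C2 rises to a double bond. C3-C9 rises to a double bond. These three double bonds are what the right-hand side has and the left-hand side has not. C2-C3 drops to a single bond. C9-C8 drops to a single bond. On the right-hand side S6 is a terminal thiocarbonyl sulfur on C8.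

Now the one difference. In the ethoxy member C8 carries an ethoxy group, bound through its oxygen; in the trimethylsilyl member C8 carries a trimethylsilyl group, bound through its silicon. On both sides the group stands directly on C8, an atom whose bonds change: a ring carbon bonded to S6 on the left-hand side, the thiocarbonyl carbon of the chain on the right-hand side.

Which member has the lower, that is the more negative, reaction energy is said only for differences above 1.0 kcal/mol; either member's reaction energy is a difference between the reactant and the product, each at its lowest located minimum: right-hand side less left-hand side; gas phase and electronic energy are common to the four reaction energies; structures are not part of the comparison: reactants and products are those optimised at B3LYP-D3(BJ)/def2-SVP for both levels.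

For the reaction energy at B3LYP/def2-SVP the calculation returns -5.0 kcal/mol for the ethoxy member and 15.6 kcal/mol for the trimethylsilyl member, so that the ethoxy member lies 20.6 kcal/mol lower.

At B3LYP-D3(BJ)/def2-SVP the ethoxy member shows a reaction energy of -1.3 kcal/mol, the trimethylsilyl member one of 17.8 kcal/mol: the ethoxy member is lower in reaction energy by 19.1 kcal/mol.

The difference, the trimethylsilyl member's reaction energy less the ethoxy member's, is what a formal exchange would cost or give: the trimethylsilyl member's reaction forwards together with the ethoxy member's backwards.

As the level changes, the ethoxy member's reaction energy shifts by +3.7 kcal/mol, the trimethylsilyl member's by +2.2 kcal/mol; that takes the difference from +20.6 kcal/mol to +19.1 kcal/mol: a change of 1.5 kcal/mol.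

From 242 reactions of this class 263 pairs were formed and counted: the median shift of a reaction energy is 3.0 kcal/mol in size, the median change of a difference 0.3 kcal/mol; eight in ten differences change by 1.5 kcal/mol or less; a lower member can be named at B3LYP/def2-SVP in 220 pairs: at B3LYP-D3(BJ)/def2-SVP the same member is lower in 215, the other in none, and the call is too close in 5; this pair is one of the pairs counted for the class.

For one more pair from the class, the difference at B3LYP-D3(BJ)/def2-SVP can be put equal to the one at B3LYP/def2-SVP, a rule that is off by 1.5 kcal/mol or less eight times out of ten; the lower member stays the lower in 215 of 220 pairs that can be ranked; single reaction energies are shifted at least twice as much, 3.0 kcal/mol against 0.3 kcal/mol in the median; the counts compare one setting with the other and give no verdict on either level.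

Held against that rule, this pair's difference changes by 1.5 kcal/mol, within the rule's 1.5 kcal/mol; and the ethoxy member keeps the lower reaction energy from B3LYP/def2-SVP to B3LYP-D3(BJ)/def2-SVP.

How often such an estimate holds was counted on some computed cases of the class; for further cases it may hold less often.

The reaction energies are better taken from ωB97M-V/def2-TZVP, which on the same geometries gives +5.5 kcal/mol for the ethoxy member and +24.0 kcal/mol for the trimethylsilyl member. In electronic energy the step for the ethoxy member is therefore uphill, not downhill.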